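The step is `Fc1c(F)c(F)c([N:8]=[N+:7]=[N-:4])c(F)c1F.Fc1cc(F)cc([C:5]#[N:6])c1>>Fc1cc(F)cc(-[c:5]2[n:8](-c3c(F)c(F)c(F)c(F)c3F)[n:7][n:4][n:6]2)c1`. As drawn, from left to right, this step is a 1,3-dipolar cycloaddition of an organic azide to a cyano group. The bonds to be made are N8-C5 and N4-N6, and the drawing shows no bond that has to be broken. N8-C5 joins the azide nitrogen that carries the aryl ring to the carbon of the cyano group, and N4-N6 joins the terminal azide nitrogen to the nitrogen of the cyano group. In the azide `[N-:4]=[N+:7]=[N:8]c1c(F)c(F)c(F)c(F)c1F`, N8 is bonded to one carbon of a benzene ring whose five other positions all bear fluorine. The chain N8, N7, N4 is drawn with a double bond on each side of N7, a formal positive charge on N7 and a formal negative charge on N4. In `[N:6]#[C:5]c1cc(F)cc(F)c1`, C5 is bonded to N6 by a triple bond and to a benzene ring by a single bond; that ring bears fluorine at both positions meta to C5 and hydrogen at its three other open positions. In the product `Fc1cc(F)cc(-[c:5]2[n:6][n:4][n:7][n:8]2-c2c(F)c(F)c(F)c(F)c2F)c1`, C5, N8, N7, N4 and N6 make up a ring of five atoms, drawn with no formal charge on any of them. C5-N6, triple in the cyano compound, is a ring bond there. The pentafluorophenyl group stands on N8 and the difluorophenyl group on the neighbouring C5, while N7, N4 and N6 carry no substituent. The level is B3LYP-D3(BJ)/def2-SVP throughout, and the kind of energy is electronic; the geometries are those optimised in the gas phase, and a solvent model enters by single-point energies on them; barriers are heights above the separated molecules. From a conductor-like polarizable continuum model of acetonitrile to the SMD (solvation model based on density) continuum model of acetonitrile this step's barrier goes from 20.8 kcal/mol to 19.6 kcal/mol, and the shift is -1.2 kcal/mol. Across the 31 steps counted in this class, the shift of the barrier has -1.6 kcal/mol as its median and -1.9 kcal/mol to -1.2 kcal/mol as the span of eight in ten; this step, itself not counted, lies at the upper edge of that span. For a further step that belongs to this class, to get the barrier in the SMD model of acetonitrile, take 1.6 kcal/mol off the one in the conductor-like model of acetonitrile; the margin that goes with the estimate is 0.4 kcal/mol (so far does the span reach from its median); what the margin covers is the shift's spread among the counted steps, not a model's error. Worked through for this step, 20.8 kcal/mol less 1.6 kcal/mol equals 19.2 kcal/mol; computed in the SMD model of acetonitrile, the barrier is 19.6 kcal/mol, and that leaves 0.4 kcal/mol, inside the margin; had nothing been taken off, 1.2 kcal/mol would lie between the two.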